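Start with the drawing: `[Ni:3]([Cl:5])(<-[P:6](C(C)C)(C(C)C)C(C)C)[CH2:4][CH2:1]c1c2c(ccc1)n(C(NCCCCc1ccccc1)=O)c(o2)=O>>[NiH:3]<-1(<-[CH2:4]=[CH:1]1c1c2oc(=O)n(c2ccc1)C(NCCCCc1ccccc1)=O)(<-[P:6](C(C)C)(C(C)C)C(C)C)[Cl:5]`

You asked how tall the barrier is when H1 passes from C1 to Ni3, and the walk to the metal begins at the far end of the side chain. There a phenyl ring sits on a chain of four methylene groups, and the chain ends at an amide nitrogen. That nitrogen is bonded to a carbonyl carbon, which is attached to the nitrogen of a five-membered ring. This ring also holds an oxygen and a second carbonyl, and it is fused to a benzene ring. The benzene ring carries C1, on the carbon next to the fusion carbon that bears the oxygen. C1 holds H1 and is bonded to C4, and C4 is bonded to Ni3. The step is a beta-hydride elimination at nickel. As drawn, Ni3-H1 forms, and C1-H1 breaks; C1 joins Ni3 as part of the bound alkene. Both energies and geometries were produced by OrbMol v2 (a neural network potential). The ligands of Ni3 at the start include triisopropylphosphine and chloride. Though it is not drawn, at the start H1 and C1 are already held by Ni3, an agostic contact.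

The forecaster was given the structures, the type of step, the method and a remark on the start, but no number. The forecaster read the start as already far along the path, with the carbon-hydrogen bond stretched and donating into the metal. It pictured a short slide of the hydrogen onto nickel, with no chain to rotate and no site to open, and this pointed to a small barrier. It noted that C1 was benzylic and carried the electron-poor fused ring with its acylated nitrogen, which weakened the bond to H1, let the emerging alkene conjugate with the ring and improved back-donation from nickel, all trimming the barrier a little and favouring the product. It placed the alkene roughly opposite the phosphine and the new hydride opposite chloride, a weak partner and a comfortable seat for hydride, while the bulky phosphine beside the hydride looked harmless, though the substituted alkene might have to twist away from it. Against all this it weighed the trade of a nickel-carbon sigma bond and a carbon-hydrogen bond for a nickel-hydrogen bond and an alkene pi bond, and it recalled that nickel hydrides with bound alkenes usually sit level with or slightly above agostic alkyls, which pointed to a mildly uphill step. At the transition state it looked for the nickel-hydrogen distance to be short already, between the agostic contact and the final hydride.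

OrbMol v2 approximates ωB97M-V/def2-TZVPD, and a small network trained at this level on similar steps corrected its electronic energies. The complex was taken as a singlet throughout. Gas-phase electronic energy is meant, counted from the first minimum. The answer to your question is a climb of 3.0 kcal/mol to the saddle point. The barrier rests on one initial conformer. For the barrier the guess was 5.0 kcal/mol, 2.0 kcal/mol too high. Counted from the start, the final form is 2.0 kcal/mol higher, and the guess of 2.0 kcal/mol for the end minus the start met the computed value. The electronic energies contain no zero-point energy, while a hydrogen moves in this step. Counting zero-point energy, less than one kcal/mol is left of the reverse barrier. In one direction, forward or back, the barrier lies near the error of the method.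

Now take the distances, beginning with H1. Ni3-H1 is 1.60 Å before the step, 1.44 Å at the transition state and 1.44 Å after the step. For Ni3-H1 at the saddle point the forecast came to 1.48 Å, 0.04 Å too long. Before the step C1-H1 measures 1.23 Å. No length is given for C1-H1 at the transition state, where the method is less sure. Then come the carbons. Ni3-C1 is 2.11 Å before the step. Before the step Ni3-C4 is 1.88 Å, at the saddle point 2.00 Å, and at the transition state C4-C1 comes to 1.39 Å; it is 1.47 Å before the step and 1.36 Å after the step. Ni3-P6 goes from 2.27 Å through 2.20 Å at the saddle point to 2.15 Å, and Ni3-Cl5 is 2.22 Å in the transition structure, against 2.17 Å before the step and 2.24 Å after the step. At the start C4 stands across Ni3 from P6, at the end the former H1 from Cl5; rearranged forms were left out.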